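In `O=[C:3]1N[CH:5](O)[C:7](=O)[N:9]1O` the five-membered ring holds two carbonyl carbons, C3 and C7. C3 lies between an unlabelled ring nitrogen bearing hydrogen and N9, which carries a hydroxyl group. C5 bears a hydroxyl group of its own and is joined to that same unlabelled nitrogen and to C7. The products are `O=[C:3]1N[CH:5]1O`, a three-membered ring, and `O=[C:7]=[N:9]O`, an open chain.

Reading the two sides against each other fixes the bonds that must change. C5-C7 breaks and N9-C3 breaks, which frees the C7 and N9 fragment with its carbonyl oxygen and its hydroxyl group. C5-C3 forms, and this closes the small ring around the nitrogen that already links the two carbons. N9-C7, drawn single in the starting ring, rises to a double bond in the released fragment. At the saddle point the reacting atoms C3, C5, C7 and N9 form a ring of four atoms.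

The saddle point and the minima on both sides of it were optimised at B3LYP-D3(BJ)/def2-SVP in the gas phase; every other level enters as a single point on those structures. Two questions are open. How high is the barrier for this exchange of bonds? By how much does the number move when the level is changed while the structures are kept?

On conventions, energies are given in electronic energy at B3LYP-D3(BJ)/def2-SVP in the gas phase, unless something else is named, and a barrier is counted from the minimum at the reactant end of the path. At the level of the optimisation the climb comes out as a barrier of 113.7 kcal/mol in electronic energy above the minimum at the reactant end of the path at B3LYP-D3(BJ)/def2-SVP in the gas phase. Next in the series stands a barrier of 113.6 kcal/mol in electronic energy above the minimum at the reactant end of the path at B3LYP/def2-SVP//B3LYP-D3(BJ)/def2-SVP in the gas phase. Then comes a barrier of 113.2 kcal/mol in electronic energy above the minimum at the reactant end of the path at M06-2X/def2-TZVP//B3LYP-D3(BJ)/def2-SVP in the gas phase. The fourth calculation yields a barrier of 114.9 kcal/mol in electronic energy above the minimum at the reactant end of the path at ωB97M-V/def2-TZVP//B3LYP-D3(BJ)/def2-SVP in the gas phase.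

The reaction energies are taken in the same order of levels. The optimisation level has a 64.7 kcal/mol reaction energy in electronic energy between the minima at the two ends of the path at B3LYP-D3(BJ)/def2-SVP in the gas phase. It is accompanied by a 63.9 kcal/mol reaction energy in electronic energy between the minima at the two ends of the path at B3LYP/def2-SVP//B3LYP-D3(BJ)/def2-SVP in the gas phase. The two remaining entries are a 66.5 kcal/mol reaction energy in electronic energy between the minima at the two ends of the path at M06-2X/def2-TZVP//B3LYP-D3(BJ)/def2-SVP in the gas phase and a 69.2 kcal/mol reaction energy in electronic energy between the minima at the two ends of the path at ωB97M-V/def2-TZVP//B3LYP-D3(BJ)/def2-SVP in the gas phase.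

There remain the shifts of the barrier. Set against B3LYP-D3(BJ)/def2-SVP, B3LYP/def2-SVP//B3LYP-D3(BJ)/def2-SVP moves the barrier, counted from the minimum at the reactant end of the path, by 0.1 kcal/mol, which counts as about the same, both in electronic energy in the gas phase. Set against B3LYP-D3(BJ)/def2-SVP, M06-2X/def2-TZVP//B3LYP-D3(BJ)/def2-SVP moves the barrier, counted from the minimum at the reactant end of the path, by 0.4 kcal/mol, which counts as about the same, both in electronic energy in the gas phase. Set against B3LYP-D3(BJ)/def2-SVP, ωB97M-V/def2-TZVP//B3LYP-D3(BJ)/def2-SVP raises the barrier, counted from the minimum at the reactant end of the path, by 1.3 kcal/mol, both in electronic energy in the gas phase.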